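`Clc1ccccc1[C:6]1=[CH:4][CH2:5]O[CH2:9]1>>Clc1ccccc1-[c:6]1[cH:4][cH:5]o[cH:9]1.[H][H]`

`CC[C:6]1=[CH:4][CH2:5]O[CH2:9]1>>CC[c:6]1[cH:4][cH:5]o[cH:9]1.[H][H]`

Read from left to right, both reactions drawn here are of one class: each is a loss of dihydrogen from a five-membered ring (a 1,4-elimination across the ring).

What stays the same in the 2-chlorophenyl member and the ethyl member is the ring and the bonds that change in it. Each reactant is a dihydrofuran: a five-membered ring of four carbons and one oxygen, in which the oxygen stands between C5 and C9. C4 and C6 share the one ring double bond. C5 and C9 are the two methylene carbons beside the oxygen, and each carries a departing hydrogen: H5 on C5, H9 on C9. In both reactions H5-H9 forms, while H5-C5 and C9-H9 break. Within the ring, C5-C4 and C6-C9 each gain double-bond character and C4-C6 drops to a single bond, with the furan written in localised form. The one group that is changed stands on C6: a 2-chlorophenyl ring in the one member, an ethyl group in the other. C6 forms and breaks no bond as drawn; it is bonded directly to C9, an atom that loses a hydrogen, and reaches C5 through C4. The products are dihydrogen and a furan that keeps the group on C6.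

Two barriers that lie 1.0 kcal/mol or less apart count as too close to call; the energies at both levels rest on the geometries optimised at B3LYP-D3(BJ)/def2-SVP; the zero of both barriers is the reactant at its lowest located minimum; electronic energy and the gas phase hold for every barrier here.

The barriers at B3LYP-D3(BJ)/def2-SVP are 50.4 kcal/mol for the 2-chlorophenyl member and 51.8 kcal/mol for the ethyl member; the gap is 1.4 kcal/mol, and the lower barrier is the 2-chlorophenyl member's.

At ωB97M-V/def2-TZVP one finds a barrier of 53.1 kcal/mol for the 2-chlorophenyl member and of 54.8 kcal/mol for the ethyl member: the two lie 1.7 kcal/mol apart, and the 2-chlorophenyl member has the lower barrier.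

Between B3LYP-D3(BJ)/def2-SVP and ωB97M-V/def2-TZVP the two barriers move by +2.7 kcal/mol (the 2-chlorophenyl member) and +3.0 kcal/mol (the ethyl member); the gap between the two, counted as the ethyl member's barrier less the 2-chlorophenyl member's, changes from +1.4 kcal/mol to +1.7 kcal/mol, by 0.3 kcal/mol.

Across 213 counted pairs of 178 reactions in this class, a barrier's move has a median size of 2.7 kcal/mol, a gap's move one of 0.1 kcal/mol, and eight of ten gaps move by no more than 0.3 kcal/mol; of the 60 pairs whose gap is called at B3LYP-D3(BJ)/def2-SVP, the order is kept at ωB97M-V/def2-TZVP by 56, turned round by none and too close to call for 4; the count holds this pair too.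

Turning to a further pair of the class, the gap at ωB97M-V/def2-TZVP is usually found within 0.3 kcal/mol of the gap at B3LYP-D3(BJ)/def2-SVP; a barrier by itself moves by 2.7 kcal/mol in the median, at least twice as far as a gap (0.1 kcal/mol); these numbers are on the change of level alone, not on how true either level is.

With 0.3 kcal/mol, the move of this pair's gap lies within the 0.3 kcal/mol that eight of ten keep; the pair's order holds: the 2-chlorophenyl member has the lower barrier at B3LYP-D3(BJ)/def2-SVP and at ωB97M-V/def2-TZVP.

How often such an estimate holds was counted on some computed cases of the class; for further cases it may hold less often.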